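Let us start with what is on the board: `Fc1cccc([N:5]=[N+:4]=[N-:7])c1.C[CH:8]=[CH2:6]>>C[C@H:8]1[N:7]=[N:4][N:5](c2cccc(F)c2)[CH2:6]1`. N5 carries the aryl ring, which has a fluorine meta to the azide nitrogen, and N4 stands between N5 and the terminal N7. On the alkene, C8 bears the methyl group and C6 is the methylene end. In the product N5 is joined to C6 and N7 is joined to C8, so two bonds form and a ring of five atoms closes. C6-C8 drops to a single bond, and N5-N4 drops to a single bond.

As drawn, from left to right, this step is a 1,3-dipolar cycloaddition of an azide to an alkene.

How high is the saddle point between these two ends? In which kind of energy do we quote it, and from which starting point do we count? We need a convention before we write any energy down: energies are given in electronic energy at ωB97M-V/def2-TZVP//B3LYP-D3(BJ)/def2-SVP in the gas phase and a barrier is counted from the separated molecules, unless something else is named. The calculation gives a barrier that comes to 19.9 kcal/mol above the separated molecules, in electronic energy at ωB97M-V/def2-TZVP//B3LYP-D3(BJ)/def2-SVP in the gas phase.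

Now we go along the kinds of energy, one line on the board for each. Next comes a barrier that comes to 21.2 kcal/mol above the separated molecules, in electronic energy with zero-point energy at ωB97M-V/def2-TZVP//B3LYP-D3(BJ)/def2-SVP in the gas phase. Then we write a barrier that comes to 20.6 kcal/mol above the separated molecules, in enthalpy at ωB97M-V/def2-TZVP//B3LYP-D3(BJ)/def2-SVP in the gas phase. Free energy brings us to a barrier that comes to 33.1 kcal/mol above the separated molecules, in free energy (harmonic, 1 atm) at ωB97M-V/def2-TZVP//B3LYP-D3(BJ)/def2-SVP in the gas phase. Turning to the low modes, we write a barrier that comes to 33.9 kcal/mol above the separated molecules, in free energy (low modes after Grimme, 1 atm) at ωB97M-V/def2-TZVP//B3LYP-D3(BJ)/def2-SVP in the gas phase. The standard state of a free energy for dissolved species is the reference concentration at which each species is counted, in place of a reference pressure of the gas. On that footing we have a barrier that comes to 31.2 kcal/mol above the separated molecules, in free energy (harmonic, 1 M) at ωB97M-V/def2-TZVP//B3LYP-D3(BJ)/def2-SVP in the gas phase. Beside it goes a barrier that comes to 32.1 kcal/mol above the separated molecules, in free energy (low modes after Grimme, 1 M) at ωB97M-V/def2-TZVP//B3LYP-D3(BJ)/def2-SVP in the gas phase.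

So far every count has started at the separated molecules. Is there a second place to start? The saddle point also has a barrier that comes to 23.9 kcal/mol above the complex of the two partners, in electronic energy at ωB97M-V/def2-TZVP//B3LYP-D3(BJ)/def2-SVP in the gas phase. Next to it we note a barrier that comes to 25.9 kcal/mol above the complex of the two partners, in free energy (low modes after Grimme, 1 M) at ωB97M-V/def2-TZVP//B3LYP-D3(BJ)/def2-SVP in the gas phase.

And at the level of the geometries, how far apart do the two zeros lie? Counted from the complex of the two partners the barrier in electronic energy at B3LYP-D3(BJ)/def2-SVP in the gas phase is 5.3 kcal/mol higher than counted from the separated molecules. The depth of the complex is no sharp number here: in a double-zeta basis close partners borrow each other's basis functions, and that lowers both the complex and the transition state by a few kcal/mol against the separated molecules.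

Where does the step lead? The step has a -28.0 kcal/mol reaction energy between the minima at the two ends of the path, in electronic energy at ωB97M-V/def2-TZVP//B3LYP-D3(BJ)/def2-SVP in the gas phase. We find a -24.2 kcal/mol reaction energy between the minima at the two ends of the path, in electronic energy at B3LYP-D3(BJ)/def2-SVP in the gas phase.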